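`N#C[C:1]1(C#N)[CH2:9][N:6]1c1ccc(-c2cccc(Cl)c2)cc1`

The bonds C1-C9 and N6-C9 are the ones that change in `N#C[C:1]1(C#N)[CH2:9][N:6]1c1ccc(-c2cccc(Cl)c2)cc1>>N#C[C-:1](C#N)[N+:6](c1ccc(-c2cccc(Cl)c2)cc1)=[CH2:9]`: what happens to each of them, and what barrier does the calculation give for this step?

The step drawn here, read from left to right, is a ring opening of an aziridine to an azomethine ylide.

C1-C9 breaks and N6-C9 rises to a double bond; no new pair of atoms becomes bonded. The reactant holds a three-membered ring of C1, C9 and N6. C1 is the ring carbon without hydrogen, and beyond its two ring neighbours it bears two cyano groups. C9 is the ring methylene: it bears two hydrogens, and its only other neighbours are C1 and N6. N6 is the ring nitrogen, and its third substituent is an aryl group. That group is a benzene ring joined to N6 through one carbon and, para to that carbon, to a second benzene ring. The second ring carries a chlorine atom meta to the carbon that links the two rings. The two cyano groups and the aryl group stay on the same atoms on both sides of the arrow, and no hydrogen moves.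

In the product the three-membered ring is gone, and C9 is a methylene end joined to N6 by a double bond. N6 now bears a formal positive charge, with C1, C9 and the aryl group as its three neighbours. C1 stays bonded to N6 and now bears a formal negative charge beside its two cyano groups. The two formal charges stand on neighbouring atoms, and the product carries no net charge, like the reactant.

Electronic energies in the gas phase, barriers from the reactant at its lowest located minimum; both levels on geometries from B3LYP-D3(BJ)/def2-SVP.

24.5 kcal/mol at B3LYP-D3(BJ)/def2-SVP, 25.1 kcal/mol at B3LYP-D3(BJ)/def2-TZVP: this step's barrier moves by +0.6 kcal/mol between the two.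

Among the 57 steps of its class computed alike the median move is +0.6 kcal/mol; between 0.0 kcal/mol and +0.6 kcal/mol lie eight of ten: this step lies at the upper edge of that span.

A next step of this class computed alike: its barrier at B3LYP-D3(BJ)/def2-SVP plus the class's median, give or take 0.6 kcal/mol, is what to expect at B3LYP-D3(BJ)/def2-TZVP: it held in eight of ten or more of these steps.

Tried on this step: 25.1 kcal/mol expected, 25.1 kcal/mol found at B3LYP-D3(BJ)/def2-TZVP: off by 0.0 kcal/mol, inside the allowance. This step's barrier is better taken from ωB97M-V/def2-TZVP, which on the same geometries gives 32.6 kcal/mol.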